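`C[SiH:8](C)[CH2:7]/[CH:6]=[CH:3]/OC(F)(F)F`

Si8 is a silicon atom with two methyl groups and one hydrogen on it, and its fourth bond goes to the methylene carbon C7. Next to C7 stands C6, a carbon with one hydrogen, and C6 is joined by a double bond to C3. C3 also carries one hydrogen and, through oxygen, the trifluoromethoxy group, whose three fluorines sit on one carbon. The reaction as drawn is `C[SiH:8](C)[CH2:7]/[CH:6]=[CH:3]/OC(F)(F)F>>C[SiH:8](C)[C@H:3](OC(F)(F)F)[CH:6]=[CH2:7]`. As drawn, from left to right, this step is a 1,3-silyl shift of an allylsilane.

Reading the two sides against each other, Si8-C3 forms and Si8-C7 breaks. C7-C6 rises to a double bond and C6-C3 drops to a single bond. Si8 keeps its two methyl groups and its hydrogen, and the oxygen stays on C3. On the right of the arrow, C3 bears four different groups: Si8, the oxygen, C6 and a hydrogen, and C7 has become the methylene end of a vinyl group.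

Three atoms, C7, C6 and C3, form the chain along which Si8 travels, and what is open is how this runs in energy and distance. In this text, barriers are counted from the minimum at the reactant end of the path; unless something else is named they are given in electronic energy, in the gas phase, at B3LYP-D3(BJ)/def2-SVP. Here, by bond order is meant the Wiberg bond order in the IAO basis.

The atom to watch on the climb is Si8, with its distances to C7 and C3. How far does it stand from each of these two carbons at a point on the way up? At 26% of the stretch of the path in which the bonds change the electronic energy at B3LYP-D3(BJ)/def2-SVP in the gas phase is 39.0 kcal/mol above the minimum at the reactant end of the path, with Si8-C3 at 2.66 Å (bond order 0.05), Si8-C7 at 2.02 Å (0.66).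

Where does the transition state lie? The transition state lies at 57% of the stretch of the path in which the bonds change.

How high is it? The calculation gives a barrier of 53.9 kcal/mol in electronic energy above the minimum at the reactant end of the path at B3LYP-D3(BJ)/def2-SVP in the gas phase. Beside it stands a barrier of 51.5 kcal/mol in electronic energy above the minimum at the reactant end of the path at ωB97M-V/def2-TZVP//B3LYP-D3(BJ)/def2-SVP in the gas phase.

How far have Si8-C3 and Si8-C7 changed at the transition state? The two forming and breaking bonds have made 52% of their change in bond order at the transition state, on average: by that measure (under 40% early, over 60% late) it is central; where it lies on the way, in per cent of the stretch, is another measure. The path runs in one stage.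

On the product side of the transition state the atoms to look at are again Si8, C3 and C7. How far does Si8 stand from C3 and from C7 there? At 76% of the stretch of the path in which the bonds change the electronic energy at B3LYP-D3(BJ)/def2-SVP in the gas phase is 47.0 kcal/mol above the minimum at the reactant end of the path, with Si8-C3 at 2.15 Å (bond order 0.53), Si8-C7 at 2.59 Å (0.08). The point at 76% of that stretch is not the path's end: its energy stands 43.2 kcal/mol above the minimum at the product end of the path. The step comes with a 3.8 kcal/mol reaction energy in electronic energy between the minima at the two ends of the path at B3LYP-D3(BJ)/def2-SVP in the gas phase.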